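`C=C[c:5]1[c:7](O)[c:4]1=[O:1]`

A: Start with the ring in which the bonds change: C4, C5 and C7, the three carbons of the small ring in `C=C[c:5]1[c:7](O)[c:4]1=[O:1]`. C4 carries the carbonyl oxygen O1, C7 carries the hydroxyl group, C5 carries the vinyl group.

B: And which bond of that ring goes?

A: C7-C4 breaks. C5 stays joined to both neighbours, so the ring opens into a chain, `[H]/[O+]=[C-:7]\[C:5](C=C)=[C:4]=[O:1]`.

B: What happens at C4 once C7 has let go?

A: C4-C5 rises to a double bond. C4 then holds two double bonds, one to C5 and one to O1, while C7 is drawn with a negative charge, now singly bonded to C5 and doubly bonded to a positively charged oxygen that keeps its hydrogen.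

B: At the saddle point, then, the reacting atoms are still those three?

A: Yes, the reacting atoms form a ring of three atoms at the saddle point. The saddle point and the minima on both sides of it were optimised at B3LYP-D3(BJ)/def2-SVP; the other levels are single points on those structures.

B: Then two things are open. How high is the climb to the saddle point at the level of the geometries? And what do the other two levels make of it?

A: A convention before any energy: what follows is electronic energy at B3LYP-D3(BJ)/def2-SVP in the gas phase wherever nothing else is named, with each barrier counted from the minimum at the reactant end of the path.

B: Good. The barriers, one level after another.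

A: For the opening of the ring, keeping the structures of the saddle point and of the minima on both sides as B3LYP-D3(BJ)/def2-SVP gave them, the barrier in electronic energy above the minimum at the reactant end of the path in the gas phase is 19.5 kcal/mol at B3LYP-D3(BJ)/def2-SVP, 20.3 kcal/mol at B3LYP/def2-SVP and 22.0 kcal/mol at M06-2X/def2-TZVP.

B: And where does the open chain lie against the closed ring?

A: The calculation finds a 19.3 kcal/mol reaction energy in electronic energy between the minima at the two ends of the path at B3LYP-D3(BJ)/def2-SVP in the gas phase. With the dispersion term left out it comes to a 20.3 kcal/mol reaction energy in electronic energy between the minima at the two ends of the path at B3LYP/def2-SVP//B3LYP-D3(BJ)/def2-SVP in the gas phase. The third level yields a 20.6 kcal/mol reaction energy in electronic energy between the minima at the two ends of the path at M06-2X/def2-TZVP//B3LYP-D3(BJ)/def2-SVP in the gas phase.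

B: Now the shifts of the barrier against the geometries' own level, in the same order.

A: For the nearer relative, going from B3LYP-D3(BJ)/def2-SVP to B3LYP/def2-SVP//B3LYP-D3(BJ)/def2-SVP, in electronic energy in the gas phase, moves the barrier, counted from the minimum at the reactant end of the path, by 0.8 kcal/mol, which counts as about the same.

B: And for the remaining level?

A: There, going from B3LYP-D3(BJ)/def2-SVP to M06-2X/def2-TZVP//B3LYP-D3(BJ)/def2-SVP, in electronic energy in the gas phase, raises the barrier, counted from the minimum at the reactant end of the path, by 2.5 kcal/mol.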